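`CC(=O)/[CH:3]=[N+:1](/C)[O-:2].c1coc([C:8]#[N:7])n1`

Exam question: the bonds C3-N7 and O2-C8 have to be made in `CC(=O)/[CH:3]=[N+:1](/C)[O-:2].c1coc([C:8]#[N:7])n1>>CC(=O)[C@@H:3]1[N:1](C)[O:2][C:8](c2ncco2)=[N:7]1`; what changes at each reacting atom, and what barrier does the step carry?

The step drawn here, read from left to right, is a 1,3-dipolar cycloaddition of a nitrone to a nitrile.

Answer: C3-N7 forms and O2-C8 forms, and as drawn no bond breaks. Two further bonds change as drawn: C3-N1 drops to a single bond, and N7-C8 drops to a double bond.

One partner is the nitrone. Its carbon, C3, carries one hydrogen and an acetyl group, and it is doubly bonded to N1. N1 carries a methyl group and O2, and it bears the formal positive charge. O2 is bonded to N1 alone and bears the formal negative charge. C3 and O2 are the two ends of this three-atom chain.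

The other partner is the nitrile, an oxazole with a cyano group. The oxazole ring has five atoms: one oxygen, one nitrogen and three carbons. The cyano group stands on the ring carbon between the ring oxygen and the ring nitrogen. C8 is the cyano carbon, bonded to that ring carbon, and N7 is the terminal cyano nitrogen, triply bonded to C8 and bonded to nothing else.

C3 pairs with N7, and O2 pairs with C8. At the saddle point the reacting atoms C3, N1, O2, C8 and N7 form a ring of five atoms, and the acetyl carbonyl group there is s-trans to the C3-N1 bond.

The product has one new ring of five members and no formal charges. In it C3 is a stereocentre, drawn with one configuration, that bears the hydrogen and the acetyl group; N1 bears the methyl group; and C8 bears the oxazole ring.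

Counted from the separated molecules; in this class two molecules meet at the saddle point; all at B3LYP-D3(BJ)/def2-SVP, geometries and harmonic frequencies too, as ideal gases at 298.15 K and 1 atm each. From electronic to Gibbs free energy a barrier adds three changes: zero-point energy, thermal enthalpy, and entropy times minus the temperature. The barrier goes from 12.1 kcal/mol in electronic energy to 25.3 kcal/mol in free energy: by +13.2 kcal/mol. Two molecules become one unit at the saddle point, so free motion turns into vibration: the entropy term alone comes to +12.8 kcal/mol. 49 reactions of the class are counted: their median correction is +14.1 kcal/mol, and four of five run from +13.5 kcal/mol to +14.8 kcal/mol; here it lies under that range. Adding 14.1 kcal/mol to the electronic barrier of each of these reactions gave the one in free energy to within 0.7 kcal/mol in at least four cases in five: the margin to keep. Here: 12.1 kcal/mol plus 14.1 kcal/mol makes 26.2 kcal/mol, against 25.3 kcal/mol computed: 0.9 kcal/mol apart, outside the margin.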